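Question: what happens in the step `C[C:3](C)=[CH2:9].[H]/N=[CH:2]\[C:1](C)(O)[OH:5]>>C[C:1](O)=[O:5].[H]/N=[CH:2]\[C:3](C)(C)[CH3:9]`, and what barrier does that step have? Bonds C9-H5 and C3-C2 have to be made, and bonds H5-O5 and C2-C1 have to be broken. In this step a carbon-carbon bond forms, a carbon-hydrogen bond forms, a carbon-carbon bond breaks, a hydrogen-oxygen bond breaks, a carbon-oxygen single bond becomes a double bond and a carbon-carbon double bond becomes a single bond; the steps of its class, steps that start from two molecules, taken from a public data set and computed anew, all share this pattern of bonds between the same elements. The class takes in which changing bonds share an atom and leaves out all else in a structure; in size the members go up to 10 non-hydrogen atoms.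

The first molecule, `[CH2:9]=[C:3](C)C`, is isobutene: C3 bears two methyl groups and is doubly bonded to C9, a methylene end with two hydrogens. The second molecule, `[H]/N=[CH:2]\[C:1](C)(O)[OH:5]`, contains an imine unit: its nitrogen bears one hydrogen, and the imine carbon C2 bears one hydrogen as well and is singly bonded to C1. C1 bears four groups: C2, a methyl group, a hydroxyl group and the hydroxyl group made up of O5 and H5. The hydrogen H5 is bound to O5 in the reactant, and its new partner is the methylene end C9. The new partner of C2 is C3, the alkene carbon with the two methyl groups. C1-O5 rises to a double bond, and C3-C9 drops to a single bond. At the saddle point the six atoms C1, O5, H5, C9, C3 and C2 form a ring. One product is acetic acid, `C[C:1](=[O:5])O`, in which C1 now bears a methyl group, a hydroxyl group and the doubly bonded O5. The other product is `[H]/N=[CH:2]\[C:3](C)(C)[CH3:9]`, in which the imine carbon C2 is bonded to C3. C3 now bears C2, C9 and two methyl groups, and C9 has become a methyl group with three hydrogens, one of them the former H5.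

Both barriers count from the separated molecules, at B3LYP-D3(BJ)/def2-SVP, with geometries and harmonic frequencies of that level, as ideal gases at 298.15 K and 1 atm each; in this class two molecules meet at the saddle point. A free energy of activation holds more than the electronic barrier: the changes in zero-point energy and thermal enthalpy, and the entropy change times minus the temperature. A correction of +11.2 kcal/mol leads from this step's barrier of 50.6 kcal/mol in electronic energy to 61.8 kcal/mol in free energy. Two molecules become one unit at the saddle point, so free motion turns into vibration: the entropy term alone comes to +13.6 kcal/mol. Four in five of 67 counted steps of the class show a correction from +7.6 kcal/mol to +10.8 kcal/mol, median +9.3 kcal/mol; this step's correction lies over that range. An estimate for a further step of the class: its electronic barrier and 9.3 kcal/mol on top, give or take 1.7 kcal/mol; at least four counted steps in five bear that out. Checked on this step itself: 59.9 kcal/mol from the rule, 61.8 kcal/mol from the calculation, a distance of 1.9 kcal/mol, outside the margin. With the geometries unchanged, a better level, ωB97M-V/def2-TZVP, gives this step an electronic barrier of 63.9 kcal/mol.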